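At the reactant end of the path, every bond is still as drawn in the starting molecule, `CC(C)C(=O)[Si](C)(C)C`. The reaction under discussion is `CC(C)[C:3](=[O:6])[Si:2](C)(C)C>>CC(C)[C:3][O:6][Si:2](C)(C)C`. As drawn, from left to right, this step is a 1,2-shift of silicon from carbon to oxygen in an acylsilane.

The reactant is a neutral molecule with one carbonyl group, and with its reacting atoms labelled it reads `CC(C)[C:3](=[O:6])[Si:2](C)(C)C`. Its carbonyl carbon, C3, has three partners: O6 through a double bond, Si2 through a single bond, and the isopropyl group through a single bond. The isopropyl group is attached to C3 by its central carbon, which bears two methyl groups and one hydrogen. Si2 is the centre of a trimethylsilyl group: three methyl groups sit on it, and C3 is its fourth partner. O6 is bonded to C3 alone at this end of the path.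

The product, `CC(C)[C:3][O:6][Si:2](C)(C)C`, contains the same atoms, connected differently, and the two structures are isomers. Here Si2 is bonded to O6 and still bears its three methyl groups. O6 now bridges C3 and Si2. C3 is drawn with two substituents, the isopropyl group and the oxygen of the trimethylsilyloxy group, and with no formal charge, which makes the product as drawn a carbene.

Three bonds among these atoms take part in the change. Si2-O6 forms as a new bond. Si2-C3 breaks. C3-O6 drops to a single bond. One bond thus forms and one breaks, and Si2 stands at one end of each of them, with C3 and O6 as the two atoms between which silicon changes partner. The third bond joins those same two atoms.

The remaining bonds stay as drawn from one end of the path to the other. The isopropyl group remains on C3, with its two methyl groups and its hydrogen in place, and the three methyl groups remain on Si2. No hydrogen changes position, and neither structure carries a formal charge.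

Energies are electronic, at B3LYP-D3(BJ)/def2-SVP in the gas phase, counted from the minimum at the reactant end of the path; how far a bond has come means the share made of its change in Wiberg bond order between the path's two ends. 36.3 kcal/mol up to the saddle point, +29.5 kcal/mol from end to end of the path. The saddle point has Si2-O6 at 1.87 Å (bond order 0.42) and Si2-C3 at 2.06 Å (bond order 0.47). On the mean the two forming and breaking bonds have come 53% of their way at the saddle point; the 50 steps of its class computed alike show a median of 56%, eight of ten between 50% and 62%: this step lies inside that span. Of these steps the half with a reaction energy of +32.5 kcal/mol or under has its saddle points at a median of 51%, the other half at 58%: in this class the bonds have come less far at the saddle points of the less uphill steps; this step is of the less uphill half. The 154 classes computed alike, cut in three by their median reaction energies: in the most downhill third (-108.0 kcal/mol to -35.0 kcal/mol) the classes' saddle points lie at a median of 26%, in the middle third at 39%, in the third at the uphill end (-10.0 kcal/mol to +38.3 kcal/mol) at 51%; this step's class, at +32.5 kcal/mol, is of the last third; for related steps textbooks know this direction, the more downhill the earlier the saddle point, as the Hammond postulate. In this step's class the bonds have come within 6 points of the class's median in eight of ten or more of the steps: so much to allow for on a next step of the class; less far the less uphill that next step is. On the same geometries the more reliable ωB97M-V/def2-TZVP gives this step a barrier of 29.1 kcal/mol and a reaction energy of +22.9 kcal/mol. At ωB97M-V/def2-TZVP the median reaction energy for this step's class would be about +26 kcal/mol in place of +32.5 kcal/mol.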